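Groups on the reacting atoms come straight off the drawing, `C[SiH:2](C)[CH2:7][C:1](c1ccc(C(F)F)cc1)=[O:8]>>C[SiH:2](C)[O:8][C:1](c1ccc(C(F)F)cc1)=[CH2:7]`. As drawn, from left to right, this step is a 1,3-shift of a silyl group from carbon to oxygen.

On the left stands `C[SiH:2](C)[CH2:7][C:1](=[O:8])c1ccc(C(F)F)cc1`, a ketone. C1 is its carbonyl carbon, doubly bonded to O8, and its two other neighbours are a carbon of a benzene ring and C7. C7 is a methylene carbon, joined to C1 on one side and to Si2 on the other. Si2 bears two methyl groups and one hydrogen, which makes it a dimethylsilyl group hanging on the carbon next to the carbonyl. The benzene ring has a difluoromethyl group para to C1, and that group's carbon bears two fluorines and one hydrogen. On the right stands `[CH2:7]=[C:1]([O:8][SiH:2](C)C)c1ccc(C(F)F)cc1`, a silyl enol ether and an isomer of the ketone. C7 is now a methylene end with two hydrogens and C1 as its only heavy neighbour. C1 keeps three neighbours, and they are still the ring carbon, C7 and O8. O8 is a bridging oxygen between C1 and Si2. The neighbours of Si2 are three carbons and a hydrogen on the left, and two carbons, an oxygen and a hydrogen on the right.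

Si2-O8 is the new bond on the product side. Si2-C7 is lost. C7-C1 rises to a double bond, and C1-O8 drops to a single bond. Neither side carries a formal charge.

Reaction energies are differences between the reactant and the product, each at its lowest located minimum; electronic energies in the gas phase are used throughout; only the level of the energy changes: the geometries are those of B3LYP-D3(BJ)/def2-SVP. This step's reaction energy is -6.4 kcal/mol at B3LYP-D3(BJ)/def2-SVP and -8.6 kcal/mol at ωB97M-V/def2-TZVP; the shift is -2.2 kcal/mol. For this class (203 counted steps), the same change of level shifts the reaction energy by -1.8 kcal/mol in the median, by -2.6 kcal/mol to -0.4 kcal/mol in eight of ten; among those counted, this step lies inside that span. On a further step of the class, the class's rule gives its reaction energy at ωB97M-V/def2-TZVP as the one at B3LYP-D3(BJ)/def2-SVP less 1.8 kcal/mol; the margin is 1.4 kcal/mol (how far the span above reaches from its median); what the margin covers is the shift's spread among the counted steps, not the error of either level. Worked on this step, -6.4 kcal/mol less 1.8 kcal/mol makes -8.2 kcal/mol; at ωB97M-V/def2-TZVP the calculation gives -8.6 kcal/mol, 0.4 kcal/mol away, inside the margin.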